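`O=C(C(F)(F)F)[C:1]#[N+:2][S-:8].c1coc([C:4]#[N:6])n1`

Trifluoroacetyl on C1 and an oxazole ring on C4, as drawn in `O=C(C(F)(F)F)[C:1]#[N+:2][S-:8].c1coc([C:4]#[N:6])n1>>O=C(C(F)(F)F)[c:1]1[n:2][s:8][c:4](-c2ncco2)[n:6]1`.

The step drawn here, read from left to right, is a 1,3-dipolar cycloaddition of a nitrile sulfide to a cyano group.

Notes to self, left side first. The nitrile sulfide is `O=C([C:1]#[N+:2][S-:8])C(F)(F)F`: a three-atom chain with C1 triple-bonded to N2, the formal plus charge on N2 and the formal minus charge on S8 at the open end. The carbonyl carbon of the trifluoroacetyl group is bonded directly to C1, with the three fluorines on the carbon beyond it. The other molecule, `[N:6]#[C:4]c1ncco1`, brings its cyano group: C4 triple-bonded to N6, with C4 attached to the ring carbon that stands between the ring oxygen and the ring nitrogen.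

Right side: one molecule, `O=C([c:1]1[n:2][s:8][c:4](-c2ncco2)[n:6]1)C(F)(F)F`, with a new thiadiazole ring of five atoms. Its ring atoms, in order, are C1, N2, S8, C4 and N6. C1-N6 forms between the carbon end of the nitrile sulfide and the cyano nitrogen. S8-C4 forms between the sulfur end and the cyano carbon. Two bonds form and none breaks. C1-N2 is a triple bond on the left and a ring bond on the right, and the same goes for N6-C4. The formal charges on N2 and S8 are absent from the product as drawn. S8 carries one bond on the left and two on the right.

A reaction energy here is the product side's energy less the reactant side's, taken between the separate, relaxed molecules of the two sides; a single level serves throughout, B3LYP-D3(BJ)/def2-SVP in the gas phase, for geometries and harmonic frequencies too; the class is one in which two molecules become one; 298.15 K, every species an ideal gas at 1 atm. This step has an electronic reaction energy of -58.0 kcal/mol; in free energy it stands at -40.1 kcal/mol: a correction of +17.9 kcal/mol. The entropy term alone comes to +15.6 kcal/mol: the product is one molecule where two moved and turned freely, and that motion is now vibration; the remaining +2.3 kcal/mol of the correction comes from zero-point energy and thermal enthalpy. Over all 22,021 computed steps in which two molecules become one, whatever their class, none larger than 28 non-hydrogen atoms, the middle one of the corrections is +18.1 kcal/mol; four in five stay between +16.1 kcal/mol and +19.7 kcal/mol; for a step whose class is not counted, that gives: electronic reaction energy plus 18.1 kcal/mol, margin 2.0 kcal/mol. The margin is too narrow for some kinds of joining, though, whose correction is only about 15 kcal/mol. In this class by itself 61 steps are counted: a median correction of +17.4 kcal/mol, with four in five from +16.4 kcal/mol to +18.3 kcal/mol; this step's own correction lies inside that range. With the class known, add 17.4 kcal/mol to a further step's electronic reaction energy to get the one in free energy, with a margin of 1.0 kcal/mol, that range's farthest reach from its median; the two margins come from how far the corrections scatter; the error of the level itself is in neither. Here the rule by the count of molecules yields -39.9 kcal/mol and the calculation -40.1 kcal/mol: a gap of 0.2 kcal/mol, inside that rule's margin of 2.0 kcal/mol. By the class's rule the estimate is -58.0 kcal/mol plus 17.4 kcal/mol, or -40.6 kcal/mol: a gap of 0.5 kcal/mol to the computed -40.1 kcal/mol, inside that rule's margin of 1.0 kcal/mol; on this step the rule by the count of molecules is the closer of the two. For steps much like this one the more reliable ωB97M-V/def2-TZVP puts the electronic reaction energy about 8 kcal/mol lower than B3LYP-D3(BJ)/def2-SVP does, which would make it about -66 kcal/mol for this step.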